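Which bonds have to be made and broken in `C[N+:1](C)([CH2:5][C:4](Cl)=[CH2:6])[O-:9]>>C[N:1](C)[O:9][CH2:6][C:4](Cl)=[CH2:5]`? C6-O9 forms and C5-N1 breaks.

The step drawn here, read from left to right, is a [2,3]-Meisenheimer rearrangement of an allylic amine oxide.

What is the reactant? It is `[CH2:6]=[C:4](Cl)[CH2:5][N+:1](C)(C)[O-:9]`, an amine oxide. N1 carries a positive formal charge and bears two methyl groups, O9 with its negative formal charge, and the methylene carbon C5. C5 is joined to C4, which bears a chlorine atom and is double-bonded to the terminal methylene carbon C6.

What is new in the product? The product is `[CH2:5]=[C:4](Cl)[CH2:6][O:9][N:1](C)C`, uncharged. The new C6-O9 bond makes O9 the link between N1 and C6, now a methylene carbon bearing oxygen. C4-C5 rises to a double bond, C6-C4 drops to a single bond, and C5 is the terminal methylene carbon.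

Geometries from B3LYP-D3(BJ)/def2-SVP; on them electronic energies in the gas phase, barriers from the reactant at its lowest located minimum.

-1.7 kcal/mol: by so much this step's barrier moves from M06-2X/def2-TZVP, 23.3 kcal/mol, to ωB97M-V/def2-TZVP, 21.6 kcal/mol. Computed alike, 91 steps of its class show a median move of -1.5 kcal/mol; the middle eight tenths reach from -1.9 kcal/mol to +0.1 kcal/mol: this step lies inside that span. A median move of -1.5 kcal/mol is less than the scatter around it: the allowance counts for more than the median; for a next step of this class computed alike, add the class's median to its barrier at M06-2X/def2-TZVP and allow 1.6 kcal/mol either way for the barrier at ωB97M-V/def2-TZVP: it held in eight of ten or more of these steps. By themselves this step's two barriers differ by 1.7 kcal/mol; once the median is added the distance is 0.2 kcal/mol (the sum: 21.8 kcal/mol): within the allowance. This step does not belong to the 91 steps counted.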